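`CC[S+:7]([CH2:5][CH3:4])[CH-:1]c1c(F)c(F)c(F)c(F)c1F>>[CH2:4]=[CH2:5].CC[S:7][CH2:1]c1c(F)c(F)c(F)c(F)c1F`

`CC[S+:7]([CH2:5][CH3:4])[CH-:1]C#N>>[CH2:4]=[CH2:5].CC[S:7][CH2:1]C#N`

Taken from left to right as drawn, each of the two reactions is an alpha',beta elimination of a free sulfonium ylide over five centres, the ylide carbon taking the beta hydrogen, giving an alkene and a sulfide.

The single change between the two structures is the group on C1: a pentafluorophenyl ring in the pentafluorophenyl member and a cyano group in the cyano member. The left-hand side of each reaction holds one molecule, a sulfonium ylide. Its S7 bears a positive formal charge and is bonded to C1, which bears a negative formal charge and one hydrogen. S7 is also bonded to two ethyl groups, and one of them contains the atoms that react: C5 is bonded to S7, C4 to C5, and H4 to C4. The right-hand side of each reaction holds two neutral molecules, ethene and a sulfide. Ethene consists of C4, C5 and their hydrogens, while the former H4 now stands on C1 in the sulfide. The new bond is H4-C1. The bonds H4-C4 and C5-S7 are lost, and C4-C5 rises to a double bond. The two formal charges are gone from the right-hand side. On the left-hand side, the changed group is bonded directly to C1, an atom whose bonds change. On the right-hand side, it stands on the same atom, now a methylene carbon between the group and S7. S7 is next to C1, and C5 and C4 lie further off from the group.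

The reaction energies compared are electronic ones, from the single level B3LYP-D3(BJ)/def2-SVP; the same structures, those optimised in the gas phase, are used in both media; which member has the lower, that is the more negative, reaction energy is said only for differences above 1.0 kcal/mol; either member's reaction energy is a difference between the separate, relaxed molecules of the two sides: right-hand side less left-hand side.

In the gas phase, -18.5 kcal/mol is computed as the reaction energy of the pentafluorophenyl member, -8.7 kcal/mol as that of the cyano member: the pentafluorophenyl member is lower in reaction energy by 9.8 kcal/mol.

In a conductor-like polarizable continuum model of toluene the pentafluorophenyl member shows a reaction energy of -17.5 kcal/mol, the cyano member one of -7.3 kcal/mol; the two differ by 10.2 kcal/mol, with the pentafluorophenyl member the lower.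

The difference, the cyano member's reaction energy less the pentafluorophenyl member's, is what a formal exchange would cost or give: the cyano member's reaction forwards together with the pentafluorophenyl member's backwards.

On going from the gas phase to the conductor-like model of toluene the reaction energy of the pentafluorophenyl member shifts by +1.0 kcal/mol, the one of the cyano member by +1.4 kcal/mol; the difference reads +9.8 kcal/mol in the gas phase and +10.2 kcal/mol in the conductor-like model of toluene and so changes by 0.4 kcal/mol.

For this class the count runs over 45 pairs, which draw on 38 reactions: one reaction energy shifts by 0.5 kcal/mol and a pair's difference by 0.2 kcal/mol (median sizes); in eight pairs out of ten the difference changes by 0.5 kcal/mol at most; for the 33 pairs that can be ranked in the gas phase, the ranking in the conductor-like model of toluene is the same in 32, reversed in none and too close to call in 1; the pairs counted for the class include this pair.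

Looking ahead to the next pair of this class, the difference in the conductor-like model of toluene can be put equal to the one in the gas phase, a rule that is off by 0.5 kcal/mol or less eight times out of ten; of the 33 ranked pairs the ranking survives in 32; a difference changes by 0.2 kcal/mol in the median, a reaction energy on its own shifts by 0.5 kcal/mol: at least twice as much; what is measured is the change of medium, not the error of the continuum model.

In this pair the difference changes by 0.4 kcal/mol, within the rule's 0.5 kcal/mol; the ranking is the same both times: the pentafluorophenyl member lies lower in the gas phase and in the conductor-like model of toluene.

How often such an estimate holds was counted on some computed cases of the class; for further cases it may hold less often.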